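`C[N:8]=[N+:7]=[N-:3].N#CC[C:6]1=[CH:9]CCCC1`

The drawn structures already fix the groups at the reacting atoms. In the ring of `N#CC[C:6]1=[CH:9]CCCC1`, C6 carries the cyanomethyl group and C9 carries one hydrogen. N8 of the azide `CN=[N+]=[N-]` carries a methyl group, and in the azide `C=CN=[N+]=[N-]` the same atom carries a vinyl group. Nothing else differs between the two members.

For the methyl member the whole step is drawn as `C[N:8]=[N+:7]=[N-:3].N#CC[C:6]1=[CH:9]CCCC1>>C[N:8]1[N:7]=[N:3][C@H:9]2CCCC[C@@:6]12CC#N`. Two bonds form: N8-C6 and N3-C9, the latter at the terminal nitrogen. The double bond C6-C9 drops to a single bond, and so does N8-N7. The product has a five-membered ring fused to the six-membered carbocycle. The varied group therefore stands directly on an atom that gains a bond.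

The forecaster reasoned that the main orbital interaction would run from the alkene's highest occupied orbital into the azide's lowest unoccupied orbital. A vinyl group on N8 should conjugate with the azide and should bring that orbital down in energy. A methyl group could only donate weakly, and it would leave the azide a poorer acceptor. The forecaster judged any cost of that conjugation to be minor. The forecaster expected the vinyl member to have the lower barrier, and it also guessed how wide the gap would be.

What follows is electronic energy at ωB97M-V/def2-TZVP on geometries from B3LYP-D3(BJ)/def2-SVP in the gas phase, with each barrier counted from the separated molecules, wherever nothing else is named. On the direction of the effect: the blind forecast that the vinyl member would have the lower barrier does not hold: the barrier in electronic energy above the separated molecules at ωB97M-V/def2-TZVP//B3LYP-D3(BJ)/def2-SVP in the gas phase for the vinyl member, 22.0 kcal/mol, is higher than that for the methyl member, 20.4 kcal/mol. The blind forecast of 1.5 kcal/mol for the gap by which the vinyl member would lie below the other, both barriers taken in electronic energy above the separated molecules at ωB97M-V/def2-TZVP//B3LYP-D3(BJ)/def2-SVP in the gas phase, came out 3.1 kcal/mol too large. Set side by side in the calculation, the barrier in electronic energy above the separated molecules at ωB97M-V/def2-TZVP//B3LYP-D3(BJ)/def2-SVP in the gas phase of the vinyl member lies 1.6 kcal/mol above that of the methyl member.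

The saddle points come next, and the bonds to look at are N8-C6, on the nitrogen that carries the varied group, and N3-C9. N8-C6 at the transition state of the methyl member, 2.14 Å, is longer than N3-C9, 2.09 Å, and N8-C6 at the transition state of the vinyl member, 2.17 Å, is longer than N3-C9, 2.09 Å. By bond order is meant the Wiberg bond order in the IAO basis, at B3LYP-D3(BJ)/def2-SVP. The two members are about the same in the N8-C6 distance, the N3-C9 distance, the mean share of their change in bond order that the two forming bonds have made and the synchronicity, all at the transition state. Along the path, the transition state is early in both members.

The step ends in `CN1N=N[C@H]2CCCC[C@]21CC#N` for the methyl member and in `C=CN1N=N[C@@H]2CCCC[C@@]21CC#N` for the vinyl member. For these end points, the reaction energy in electronic energy between the separate, relaxed molecules of the two sides at ωB97M-V/def2-TZVP//B3LYP-D3(BJ)/def2-SVP in the gas phase for the vinyl member, -30.5 kcal/mol, is higher than that for the methyl member, -31.6 kcal/mol.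

One remaining pair of barriers comes from the method that supplied the geometries. The barrier in electronic energy above the separated molecules at B3LYP-D3(BJ)/def2-SVP in the gas phase for the vinyl member, 15.1 kcal/mol, is higher than that for the methyl member, 13.9 kcal/mol.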